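`c1ccc([C:6]#[N+:3][S-:8])cc1.c1cncc(C[C:7]#[CH:5])c1`

Two bonds have to be made in this step, C6-C5 and S8-C7, and no bond has to be broken outright. The reaction as drawn is `c1ccc([C:6]#[N+:3][S-:8])cc1.c1cncc(C[C:7]#[CH:5])c1>>c1ccc(-[c:6]2[n:3][s:8][c:7](Cc3cccnc3)[cH:5]2)cc1`. As drawn, from left to right, this step is a 1,3-dipolar cycloaddition of a nitrile sulfide to an alkyne. On the left, C6 carries the phenyl ring and is triple-bonded to N3, which bears the formal positive charge and is joined to S8, the atom with the formal negative charge. In the second reactant, C5 is the terminal alkyne carbon with its hydrogen, and C7 carries the methylene group that leads to the pyridine ring. The drawn product holds a five-membered ring of C6, N3, S8, C7 and C5, with the phenyl ring still on C6, the methylene group still on C7 and the hydrogen still on C5. C6-N3 and C5-C7, each a triple bond on the left, are ring bonds on the right.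

The saddle point and the minima on both sides were optimised at B3LYP-D3(BJ)/def2-SVP; each other level here is a single point on those geometries. How high does the saddle point stand above the separated molecules, and how far does that number differ from level to level? What reaction energy belongs to each level? Unless something else is named, an energy here is an electronic energy at B3LYP-D3(BJ)/def2-SVP in the gas phase and a barrier is counted from the separated molecules.

The shifts from the geometry's own level come in turn, one functional after another and, within each, one basis set after another. Set against B3LYP-D3(BJ)/def2-SVP, M06-2X/6-311+G(d,p)//B3LYP-D3(BJ)/def2-SVP raises the barrier, counted from the separated molecules, by 5.1 kcal/mol; both barriers are in electronic energy in the gas phase. Next in line, set against B3LYP-D3(BJ)/def2-SVP, M06-2X/def2-TZVP//B3LYP-D3(BJ)/def2-SVP raises the barrier, counted from the separated molecules, by 6.0 kcal/mol; both barriers are in electronic energy in the gas phase. Then, set against B3LYP-D3(BJ)/def2-SVP, PBE0-D3(BJ)/def2-SVP//B3LYP-D3(BJ)/def2-SVP moves the barrier, counted from the separated molecules, by 0.3 kcal/mol: the two values count as about the same; both barriers are in electronic energy in the gas phase. Finally, set against B3LYP-D3(BJ)/def2-SVP, PBE0-D3(BJ)/def2-TZVP//B3LYP-D3(BJ)/def2-SVP raises the barrier, counted from the separated molecules, by 1.4 kcal/mol; both barriers are in electronic energy in the gas phase.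

For the saddle point itself, one set of structures, the saddle point and the minima on both sides as optimised at B3LYP-D3(BJ)/def2-SVP, gives a barrier in electronic energy above the separated molecules in the gas phase of 7.2 kcal/mol at B3LYP-D3(BJ)/def2-SVP, 12.3 kcal/mol at M06-2X/6-311+G(d,p), 13.2 kcal/mol at M06-2X/def2-TZVP, 6.9 kcal/mol at PBE0-D3(BJ)/def2-SVP and 8.6 kcal/mol at PBE0-D3(BJ)/def2-TZVP.

Now the reaction energies, in the same order of levels. The optimised structures give a reaction energy that comes to -80.5 kcal/mol between the separate, relaxed molecules of the two sides, in electronic energy at B3LYP-D3(BJ)/def2-SVP in the gas phase. The calculation then arrives at a reaction energy that comes to -78.6 kcal/mol between the separate, relaxed molecules of the two sides, in electronic energy at M06-2X/6-311+G(d,p)//B3LYP-D3(BJ)/def2-SVP in the gas phase, and next at a reaction energy that comes to -79.3 kcal/mol between the separate, relaxed molecules of the two sides, in electronic energy at M06-2X/def2-TZVP//B3LYP-D3(BJ)/def2-SVP in the gas phase. The series continues with a reaction energy that comes to -90.9 kcal/mol between the separate, relaxed molecules of the two sides, in electronic energy at PBE0-D3(BJ)/def2-SVP//B3LYP-D3(BJ)/def2-SVP in the gas phase and ends with a reaction energy that comes to -89.7 kcal/mol between the separate, relaxed molecules of the two sides, in electronic energy at PBE0-D3(BJ)/def2-TZVP//B3LYP-D3(BJ)/def2-SVP in the gas phase.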